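`CC[C:1]#[N+:5][CH-:3]/[C:6](C)=[N:4]/c1ccc(C#N)cc1`

Let us start with what sits where. C1 carries an ethyl group and is triply bonded to N5, which bears the formal positive charge. N5 is joined to C3, a carbon with one hydrogen and the formal negative charge. C3 is joined to C6, which carries a methyl group and a double bond to N4, and N4 carries a benzene ring with a cyano group in the para position. We write the step as `CC[C:1]#[N+:5][CH-:3]/[C:6](C)=[N:4]/c1ccc(C#N)cc1>>CC[c:1]1[n:5][cH:3][c:6](C)[n:4]1-c1ccc(C#N)cc1`.

The step drawn here, read from left to right, is a ring closure of a C-imidoyl nitrile ylide to an imidazole.

C1-N4 forms, so a ring closes. The product has a five-membered ring. C1-N5 drops from a triple to a double bond, C6-N4 drops to a single bond, and C3-C6 gains double-bond character.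

How high is the barrier to this closure? And when we say "the barrier", which number do we mean: counted from where, by which method, in which medium?

Unless something else is named, an energy here is an electronic energy at ωB97M-V/def2-TZVP on geometries from B3LYP-D3(BJ)/def2-SVP in the gas phase and a barrier is counted from the reactant at its lowest located minimum. On that convention the closure has a barrier of 0.7 kcal/mol in electronic energy above the reactant at its lowest located minimum at ωB97M-V/def2-TZVP//B3LYP-D3(BJ)/def2-SVP in the gas phase.

From where do we count? Here one molecule closes on itself, so there are no separated partners to count from. The path begins at a minimum of its own, at the reactant end. From that starting point the step has a barrier of 0.7 kcal/mol in electronic energy above the minimum at the reactant end of the path at ωB97M-V/def2-TZVP//B3LYP-D3(BJ)/def2-SVP in the gas phase.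

Next comes the method. Keeping the structures of the saddle point and of the minima on both sides as B3LYP-D3(BJ)/def2-SVP gave them, the barrier in electronic energy above the reactant at its lowest located minimum in the gas phase is 1.3 kcal/mol at B3LYP-D3(BJ)/def2-SVP, 2.4 kcal/mol at B3LYP/6-31G(d), 1.6 kcal/mol at M06-2X/6-31G(d), 1.4 kcal/mol at PBE0-D3(BJ)/def2-TZVP and 0.7 kcal/mol at ωB97M-V/def2-TZVP.

We write the pairs on the board one at a time, each against the method that supplied the geometries. Set against B3LYP-D3(BJ)/def2-SVP, B3LYP/6-31G(d)//B3LYP-D3(BJ)/def2-SVP raises the barrier, counted from the reactant at its lowest located minimum, by 1.1 kcal/mol; both barriers are in electronic energy in the gas phase. Beside it goes a second pair: set against B3LYP-D3(BJ)/def2-SVP, M06-2X/6-31G(d)//B3LYP-D3(BJ)/def2-SVP moves the barrier, counted from the reactant at its lowest located minimum, by 0.3 kcal/mol: the two values count as about the same; both barriers are in electronic energy in the gas phase. Then the third pair: set against B3LYP-D3(BJ)/def2-SVP, PBE0-D3(BJ)/def2-TZVP//B3LYP-D3(BJ)/def2-SVP moves the barrier, counted from the reactant at its lowest located minimum, by 0.1 kcal/mol: the two values count as about the same; both barriers are in electronic energy in the gas phase.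

What about the medium? We add continuum models now, two for each of two solvents. For the first solvent, the barrier, counted from the reactant at its lowest located minimum, moves by 1.0 kcal/mol on the way from the gas phase into a conductor-like polarizable continuum model of acetonitrile, at B3LYP-D3(BJ)/def2-SVP, in electronic energy: the two values count as about the same. With its second model, the barrier, counted from the reactant at its lowest located minimum, rises by 1.1 kcal/mol on the way from the gas phase into the SMD (solvation model based on density) continuum model of acetonitrile, at B3LYP-D3(BJ)/def2-SVP, in electronic energy. For the other solvent, the barrier, counted from the reactant at its lowest located minimum, moves by 0.5 kcal/mol on the way from the gas phase into a conductor-like polarizable continuum model of toluene, at B3LYP-D3(BJ)/def2-SVP, in electronic energy: the two values count as about the same. With its second model, the barrier, counted from the reactant at its lowest located minimum, moves by 0.7 kcal/mol on the way from the gas phase into the SMD (solvation model based on density) continuum model of toluene, at B3LYP-D3(BJ)/def2-SVP, in electronic energy: the two values count as about the same.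

And where does the step lead? The closure has a reaction energy of -60.1 kcal/mol in electronic energy between the minima at the two ends of the path at ωB97M-V/def2-TZVP//B3LYP-D3(BJ)/def2-SVP in the gas phase. The geometry method gives a reaction energy of -52.5 kcal/mol in electronic energy between the minima at the two ends of the path at B3LYP-D3(BJ)/def2-SVP in the gas phase.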